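The forecaster could see the two drawn structures, the list of bonds that change, and the method to be used. It could see no energy, no distance and no bond order from the calculation itself.

The starting material is `C[C:1]1=[CH:4][C:5](C)(C#N)[N:2]1C`, a ring of four atoms made up of C1, C4, C5 and N2. C5 carries a methyl group and the cyano group, C1 carries a methyl group, and N2 carries a methyl group as well. The product is the open chain `C/[N:2]=[C:1](C)/[CH:4]=[C:5](\C)C#N`. Reading one drawing against the other, C5-N2 breaks and nothing new forms. C5-C4 rises to a double bond, C1-C4 drops to a single bond, and C1-N2 rises to a double bond. All four reacting atoms belong to the ring itself.

From these structures the forecaster reasoned that opening a small ring to a conjugated chain should release a good deal of energy. It thought that a carbon-nitrogen bond should be easier to break than a carbon-carbon bond. The forecaster argued that the lone pair on N2 could feed into the lengthening bond, and that the cyano group could take up whatever negative character might build on C5. Because of all this, the forecaster expected a barrier below that of a plain all-carbon ring of the same kind. For the geometry, it pictured a C5-N2 bond that would be stretched past a single bond yet would still count as a partial bond. The forecaster judged that the energy release should pull the transition state toward the starting material, but it concluded that the stretch of the bond and the state of the double bonds would make it central.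

Now to the calculated geometry. In the ring the calculation gives a C5-N2 distance of 1.51 Å at the reactant end of the path. At the saddle point it gives a C5-N2 distance of 2.07 Å at the transition state, and the motion across it has a single imaginary frequency of 401i cm-1. A word on definitions: charges are IAO charges and bond orders are Wiberg bond orders in the IAO basis. The breaking bond shows a C5-N2 bond order of 0.50 at the transition state, and C5-N2 stands at 50% of its change in bond order. Around the rest of the ring the calculation finds a C5-C4 bond order of 1.25, a C1-C4 bond order of 1.46 and a C1-N2 bond order of 1.40. As for the course of the opening, the path runs in one stage.

The energies come next, and energies are given in electronic energy at B3LYP-D3(BJ)/def2-SVP in the gas phase, unless something else is named, and a barrier is counted from the minimum at the reactant end of the path. The calculation gives a barrier of 27.4 kcal/mol in electronic energy above the minimum at the reactant end of the path at B3LYP-D3(BJ)/def2-SVP in the gas phase. For the step as a whole it gives a reaction energy of -18.2 kcal/mol in electronic energy between the minima at the two ends of the path at B3LYP-D3(BJ)/def2-SVP in the gas phase.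

That leaves the three items to be checked one by one. On the length of the breaking bond: the blind forecast of 2.05 Å for C5-N2 at the transition state came out 0.02 Å too short, which counts as a hit. On where the transition state lies along the path: the blind forecast that the transition state would be central holds: the transition state is central. On the height of the barrier: the blind forecast of 25.0 kcal/mol for the barrier in electronic energy above the minimum at the reactant end of the path at B3LYP-D3(BJ)/def2-SVP in the gas phase came out 2.4 kcal/mol too low.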